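`C[Si](C)(C)O[C@@H:9]1[C:2](C)=[C:1](C)[C:7]1=O`

Four carbons carry this reaction, and each has its own groups as drawn. C9 bears a hydrogen and a trimethylsilyloxy group, attached through oxygen, and it is the one stereocentre of the molecule. C2, next to it, bears a methyl group, and so does C1. C7 carries the carbonyl oxygen and nothing else outside the ring.

The starting material, `C[Si](C)(C)O[C@@H:9]1[C:2](C)=[C:1](C)[C:7]1=O`, is a ketone built on a four-membered carbon ring that holds one carbon-carbon double bond. Going round the ring, C9 is joined to C2, C2 to C1 by the double bond, C1 to C7, and C7 back to C9. The carbonyl carbon and the carbon with the silyloxy group are therefore neighbours.

The ring opens between those neighbours: C7-C9 breaks. No bond forms between atoms that were apart, and the other changes lie in bonds already present. C7-C1 rises to a double bond, C2-C9 rises to a double bond, and C1-C2 drops to a single bond.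

The product, `C[Si](C)(C)O/[CH:9]=[C:2](\C)[C:1](C)=[C:7]=O`, is an isomer of the starting material, with the same four carbons now in an open chain in the order C7, C1, C2, C9. C7 keeps its oxygen and is the central carbon of a ketene, double-bonded to that oxygen on one side and to C1 on the other. C1 keeps its methyl group and is the link from the ketene to C2. C2 keeps its methyl group too. C9 keeps its hydrogen and its silyloxy group and stands at the end of the chain, so the silyloxy group now sits on a carbon-carbon double bond. As drawn, that oxygen lies on the same side of this double bond as the methyl group on C2.

35 reactions that we have computed ourselves make up a card of this reaction's class: each, as drawn, an electrocyclic ring opening of a cyclobutenone to a vinylketene, each with a path that joins its two ends; all of them have a group bound through O, N, S or Se as their varied group, and have 12 to 16 non-hydrogen atoms in all. The level is ωB97M-V/def2-TZVP//B3LYP-D3(BJ)/def2-SVP in the gas phase, the energies are electronic, and a barrier counts from the minimum at the reactant end of the path. The card's barriers have a median of 28.8 kcal/mol; eight of ten lie between 22.3 kcal/mol and 35.6 kcal/mol. How far such an estimate carries, the members show: left out in turn and given the median of the others, they are missed by 4.4 kcal/mol on the mean; for 31% of them the estimate lies within two kcal/mol. Made without this reaction, the estimate is 29.0 kcal/mol. The barrier from the calculation itself is 27.4 kcal/mol. That lies inside the span of the card's middle eight tenths. The estimate missed by 1.6 kcal/mol, too high; that is smaller than the card's mean error of 4.4 kcal/mol. At the saddle point, C7-C9: between 2.11 Å and 2.20 Å in eight of ten of the card's reactions, 2.16 Å by the card's estimate, 2.10 Å in the calculation. By how far its bonds have changed, this is a central transition state.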